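Take the structures as drawn, and read off the groups on the reacting atoms: `N[CH:8]=[O:3].N/[CH:4]=[CH:9]\N>>N[C@H:8]1[O:3][C@H:4](N)[CH:9]1N`. An amino group sits on C8, and each of C4 and C9 carries one as well. The steps of one class all share one pattern of changing bonds between the same elements; in this step a carbon-carbon bond forms, a carbon-oxygen bond forms, a carbon-carbon double bond becomes a single bond and a carbon-oxygen double bond becomes a single bond; the members are steps that start from two molecules, taken from a public data set and computed anew. The class takes in which changing bonds share an atom and leaves out all else in a structure; in size the members go up to 10 non-hydrogen atoms.

What are the two molecules, then? The one on the left is formamide: C8 bears a hydrogen and an amino group, and it is double-bonded to O3. The other is an ethene with one amino group on each carbon: C4 and C9 share the double bond, each bears one hydrogen, and the double bond is drawn cis. Both molecules are neutral as drawn.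

Which atoms meet? C8-C9 forms, joining the formamide carbon to one ethene carbon. O3-C4 forms, joining the formamide oxygen to the other ethene carbon. C9-C4 drops to a single bond, and C8-O3 drops to a single bond. At the saddle point the reacting atoms form a ring of four atoms.

And what is new in the product? It is an oxetane, with O3 between C8 and C4, and with C9 bonded to both of those carbons. C8 and C4 each now bear oxygen and nitrogen on the one carbon, while C9 bears its amino group between two ring carbons. The drawing fixes the configuration at C8 and C4, and in this isomer C9 is not a stereocentre.

The two barriers told here count from the separated molecules; in this class two molecules meet at the saddle point; all at B3LYP-D3(BJ)/def2-SVP, geometries and harmonic frequencies too, as ideal gases at 298.15 K and 1 atm each. To the electronic barrier are added the changes in zero-point energy and thermal enthalpy and the entropy term, which is minus the temperature times the change in entropy. In free energy the barrier of this step reads 51.7 kcal/mol, in electronic energy 36.4 kcal/mol: they differ by the correction, +15.3 kcal/mol. The entropy term alone comes to +14.5 kcal/mol: at the saddle point two molecules move as one unit, and free motion has turned into vibration. Counted over 181 of the class's steps, the correction has a median of +13.7 kcal/mol; the middle four fifths reach from +12.1 kcal/mol to +15.3 kcal/mol; the step told here lies at the upper end of that range. The rule to carry over: electronic barrier plus 13.7 kcal/mol gives the barrier in free energy, within 1.6 kcal/mol for at least four in five counted steps. Tried on this step: 36.4 kcal/mol and 13.7 kcal/mol add up to 50.1 kcal/mol; the calculation gives 51.7 kcal/mol: 1.6 kcal/mol off, inside the margin.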